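On `CO[c:5]1[cH:1][cH:2]o[cH:3]1` the methoxy group sits on C5. C5 is bonded to C3, a ring carbon that carries a hydrogen and touches the ring oxygen. C2 also carries a hydrogen and touches the ring oxygen, and its other neighbour is C1, which bears a hydrogen. The partner is `C[N:9]=[O:7]`, a nitroso compound with a methyl group on N9 and a double bond from N9 to O7.

The two molecules join across C2 and C3 of the ring and across N9 and O7 of the partner, and two new bonds form. There are two ways to pair the ends. On the meta paths C3-N9 and C2-O7 form. On the para paths C2-N9 and C3-O7 form. In every product C1-C5 rises to a double bond and N9-O7 drops to a single bond. The endo meta path is drawn `CO[c:5]1[cH:1][cH:2]o[cH:3]1.C[N:9]=[O:7]>>CO[C:5]1=[CH:1][C@H:2]2O[C@@H:3]1[N:9](C)[O:7]2`, and the exo para path is drawn `CO[c:5]1[cH:1][cH:2]o[cH:3]1.C[N:9]=[O:7]>>CO[C:5]1=[CH:1][C@H:2]2O[C@@H:3]1[O:7][N:9]2C`. Each pairing comes as an endo path and an exo path, four paths in all from the same two molecules. At each transition state the reacting atoms form a ring of six atoms.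

The forecaster reasoned that the methoxy group on C5 would push electron density onto C3. The forecaster thought that N9 would be the more electrophilic end of the nitroso group. The forecaster expected that the meta pairing would have the lower barriers. The forecaster reasoned that the methyl group on N9 would bring only repulsion on the endo paths, so exo should lie below endo in each pairing. The forecaster judged that the gap between meta and para would be the larger effect.

Energies are given in electronic energy at ωB97M-V/def2-TZVP//B3LYP-D3(BJ)/def2-SVP in the gas phase and a barrier is counted from the separated molecules, unless something else is named. On the four barriers, the blind forecast that the barriers would rise in the order the exo meta path, the endo meta path, the exo para path and the endo para path does not hold: in rising order of the barrier in electronic energy above the separated molecules at ωB97M-V/def2-TZVP//B3LYP-D3(BJ)/def2-SVP in the gas phase: the endo meta path, 15.7 kcal/mol; the exo meta path, 18.6 kcal/mol, and the exo para path, 18.7 kcal/mol, and the endo para path, 18.9 kcal/mol, about the same.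

Next come the saddle points, where the new bonds can be read. Charges are IAO charges and bond orders are Wiberg bond orders in the IAO basis, at B3LYP-D3(BJ)/def2-SVP. The endo meta path has C3-N9 at 1.70 Å and C2-O7 at 2.15 Å at the transition state of the endo meta path. The exo meta path has C3-N9 at 1.75 Å and C2-O7 at 2.32 Å at the transition state of the exo meta path. Moving to the para pairing, the endo para path has C2-N9 at 1.70 Å and C3-O7 at 2.03 Å at the transition state of the endo para path. The exo para path has C2-N9 at 1.78 Å and C3-O7 at 2.21 Å at the transition state of the exo para path.

How far has each new bond come? At the transition state of the endo meta path, C3-N9 is further along than C2-O7, and at the transition state of the exo meta path, C2-O7 is less advanced than C3-N9. At the transition state of the endo para path, C2-N9 is further along than C3-O7, and at the transition state of the exo para path, C3-O7 is less advanced than C2-N9. The transition state is central in all four paths.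

Now the direct comparison between the two meta paths, which share their pair of new bonds. The barrier in electronic energy above the separated molecules at ωB97M-V/def2-TZVP//B3LYP-D3(BJ)/def2-SVP in the gas phase of the exo meta path lies 2.9 kcal/mol above that of the endo meta path. The endo meta path is favoured over the exo meta path, of the paths computed. Each para path can be set against the endo meta path too. The barrier in electronic energy above the separated molecules at ωB97M-V/def2-TZVP//B3LYP-D3(BJ)/def2-SVP in the gas phase of the exo para path lies 3.0 kcal/mol above that of the endo meta path. The barrier in electronic energy above the separated molecules at ωB97M-V/def2-TZVP//B3LYP-D3(BJ)/def2-SVP in the gas phase of the endo para path lies 3.2 kcal/mol above that of the endo meta path. The spread over the series comes to a range of 3.2 kcal/mol between the lowest and the highest value of the barrier in electronic energy above the separated molecules at ωB97M-V/def2-TZVP//B3LYP-D3(BJ)/def2-SVP in the gas phase in the series.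

And the products? In rising order of the reaction energy in electronic energy between the separate, relaxed molecules of the two sides at ωB97M-V/def2-TZVP//B3LYP-D3(BJ)/def2-SVP in the gas phase: the endo meta path, -12.7 kcal/mol, and the endo para path, -12.7 kcal/mol, and the exo para path, -12.7 kcal/mol, and the exo meta path, -12.6 kcal/mol, about the same.

Back at the transition states, O7 is the atom to read in each path. The endo meta path has a charge of -0.41 e on O7 at the transition state of the endo meta path, and the exo meta path has a charge of -0.43 e on O7 at the transition state of the exo meta path. The endo para path has a charge of -0.39 e on O7 at the transition state of the endo para path, and the exo para path has a charge of -0.38 e on O7 at the transition state of the exo para path.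

The calculation also carries a 9.8 kcal/mol barrier in electronic energy above the separated molecules at B3LYP-D3(BJ)/def2-SVP in the gas phase on the endo meta path. Beside it stands a 12.1 kcal/mol barrier in electronic energy above the separated molecules at B3LYP-D3(BJ)/def2-SVP in the gas phase on the exo meta path. Then come a 14.0 kcal/mol barrier in electronic energy above the separated molecules at B3LYP-D3(BJ)/def2-SVP in the gas phase on the endo para path and a 12.0 kcal/mol barrier in electronic energy above the separated molecules at B3LYP-D3(BJ)/def2-SVP in the gas phase on the exo para path.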